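Both paths start from `[CH:2]#[N+:3][CH2-:4]` and `CC(=O)OCC[C:8]#[CH:6]`, and they differ in which end of the first molecule meets which carbon of the second. In the first molecule, C2 carries one hydrogen and is triple-bonded to N3, which bears a formal plus charge. C4 is a methylene end with a formal minus charge. In the second molecule, a triple bond joins C6, which carries a hydrogen, to C8, which carries the two-carbon chain leading to the ester group.

The ends C2 and C4 can pair with the carbons C6 and C8 in two ways. Path 1 is drawn as `[CH:2]#[N+:3][CH2-:4].CC(=O)OCC[C:8]#[CH:6]>>CC(=O)OCC[C:8]1=[CH:6][CH:2]=[N:3][CH2:4]1`. On this path C2-C6 forms and C4-C8 forms, and the ring runs through C8, C6, C2, N3 and C4. Path 2 is drawn as `[CH:2]#[N+:3][CH2-:4].CC(=O)OCC[C:8]#[CH:6]>>CC(=O)OCC[C:8]1=[CH:6][CH2:4][N:3]=[CH:2]1`. On this path C2-C8 forms and C4-C6 forms, and the ring runs through C8, C6, C4, N3 and C2. Each product as drawn holds a five-membered ring with one nitrogen atom in it. The ester group stands outside that ring on its chain in both products. C6-C8 and C2-N3, triple bonds in the reactants, are double bonds in each product. The two products differ in the neighbour of C8 within the ring: the methylene carbon C4 on path 1, and C2 on path 2.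

Three questions are open. How far have the new bonds come at each transition state? What barrier does each path have? Does the calculation separate the two paths?

Take the bonds of path 1 to begin with. Progress along a bond is read here from its computed order, and the bond orders are of Wiberg's kind, in the IAO basis, at B3LYP-D3(BJ)/def2-SVP. The optimised saddle point of path 1 has 2.43 Å for C2-C6 and 2.45 Å for C4-C8 at the transition state of path 1. C2-C6 has made 20% of its change in bond order, and C4-C8 has made 21% of its change in bond order.

Path 2 pairs the same atoms the other way round. Its optimised saddle point has 2.45 Å for C2-C8 and 2.44 Å for C4-C6 at the transition state of path 2. C2-C8 has made 19% of its change in bond order, and C4-C6 has made 22% of its change in bond order.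

With both saddle points in view, the next question is how high each one stands. Energies come in here, and barriers are counted from the separated molecules; unless something else is named they are given in electronic energy, in the gas phase, at ωB97M-V/def2-TZVP//B3LYP-D3(BJ)/def2-SVP. Setting the two paths side by side, the barrier in electronic energy above the separated molecules at ωB97M-V/def2-TZVP//B3LYP-D3(BJ)/def2-SVP in the gas phase on path 2, 9.1 kcal/mol, and that on path 1, 9.4 kcal/mol, are about the same. Expressed as a gap, the barrier in electronic energy above the separated molecules at ωB97M-V/def2-TZVP//B3LYP-D3(BJ)/def2-SVP in the gas phase of path 1 and that of path 2 lie 0.3 kcal/mol apart, which counts as about the same.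

Can a verdict be given on these barriers? In the calculation, path 2 and path 1 lie too close to name a winner.

What remains is the character of the two saddle points, one question at a time. Where do they stand on the way from the separate molecules to the ring? The transition state is early in both paths.

Does one new bond run ahead of its partner on path 1? C4-C8 and C2-C6 are about equally far along at the transition state of path 1.

And the two ring products, measured against the starting molecules? The calculation has this result: the reaction energy in electronic energy between the separate, relaxed molecules of the two sides at ωB97M-V/def2-TZVP//B3LYP-D3(BJ)/def2-SVP in the gas phase on path 2, -94.8 kcal/mol, and that on path 1, -95.3 kcal/mol, are about the same.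

How do the barriers read at the level used for the geometries? There, the barrier in electronic energy above the separated molecules at B3LYP-D3(BJ)/def2-SVP in the gas phase on path 2, 6.9 kcal/mol, and that on path 1, 7.1 kcal/mol, are about the same.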